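I begin with what all four paths share. The same two molecules go in: the diene `CC(=O)O/[CH:3]=[CH:5]/[CH:9]=[CH2:6]` and the alkene `N#C/[CH:8]=[CH:7]/Cl`. I start with the diene. C3 carries the acetoxy group, C6 is the methylene end, and C5 and C9 stand between them. In the alkene, C8 carries the cyano group and C7 carries the chlorine. Every path joins the two ends of the diene to the two alkene carbons. Two bonds form, and the reacting atoms form a ring of six atoms. C9-C5 rises to a double bond. C6-C9 and C5-C3 each drop to a single bond, and the bond between C7 and C8 does the same.

Now the fork. On the two ortho paths, C6-C7 and C3-C8 form, joining the cyano-bearing carbon to the acetoxy-bearing carbon. On the two meta paths, C6-C8 and C3-C7 form, joining the chlorine-bearing carbon to the acetoxy-bearing carbon. Each pair then splits by name into exo and endo. That gives four products. Exo ortho gives `CC(=O)O[C@@H]1C=CC[C@H](Cl)[C@H]1C#N`, endo ortho gives `CC(=O)O[C@@H]1C=CC[C@@H](Cl)[C@@H]1C#N`, endo meta gives `CC(=O)O[C@H]1C=CC[C@@H](C#N)[C@@H]1Cl`, and exo meta gives `CC(=O)O[C@H]1C=CC[C@H](C#N)[C@H]1Cl`. Which path has the lowest barrier? Do the ortho and meta pairs part, or the exo and endo pairs?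

I walk each path to its transition state, and I need my yardstick for that: the charges are IAO charges and the bond orders are of Wiberg's kind, in the IAO basis, at B3LYP-D3(BJ)/def2-SVP. How far have the new bonds come, and how is charge spread over the alkene carbons?

I take exo ortho. On average the two forming bonds stand at 34% of their change in bond order at the transition state of the exo ortho path. At the transition state of the exo ortho path, C3-C8 is less advanced than C6-C7. On the alkene carbons I find a charge of -0.23 e on C8 at the transition state of the exo ortho path and a charge of -0.10 e on C7.

Next comes endo ortho, with its own pair of forming bonds. On average the two forming bonds stand at 35% of their change in bond order at the transition state of the endo ortho path. On the alkene carbons I find a charge of -0.22 e on C8 and a charge of -0.11 e on C7.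

I move to endo meta. On average the two forming bonds stand at 36% of their change in bond order at the transition state of the endo meta path. C3-C7 and C6-C8 are about equally far along at the transition state of the endo meta path. The alkene carbons show a charge of -0.19 e on C8 at the transition state of the endo meta path and a charge of -0.15 e on C7.

That leaves exo meta. On average the two forming bonds stand at 36% of their change in bond order at the transition state of the exo meta path. At the transition state of the exo meta path, C3-C7 and C6-C8 are about equally far along. The alkene carbons show a charge of -0.19 e on C8 at the transition state of the exo meta path and a charge of -0.14 e on C7.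

Now I need the barriers. The level is ωB97M-V/def2-TZVP//B3LYP-D3(BJ)/def2-SVP in the gas phase and the energies are given in electronic energy, unless something else is named; a barrier is counted from the separated molecules. The calculation lines all four up: in rising order of the barrier in electronic energy above the separated molecules at ωB97M-V/def2-TZVP//B3LYP-D3(BJ)/def2-SVP in the gas phase: the endo ortho path, 18.0 kcal/mol, and the exo meta path, 18.9 kcal/mol, about the same; the exo ortho path, 20.0 kcal/mol, and the endo meta path, 20.1 kcal/mol, about the same. I take the endo ortho and exo meta pair. The barrier in electronic energy above the separated molecules at ωB97M-V/def2-TZVP//B3LYP-D3(BJ)/def2-SVP in the gas phase of the endo ortho path and that of the exo meta path lie 0.9 kcal/mol apart, which counts as about the same. The endo ortho path and the exo meta path lie too close to name a winner.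

I compare the two ortho paths. The barrier in electronic energy above the separated molecules at ωB97M-V/def2-TZVP//B3LYP-D3(BJ)/def2-SVP in the gas phase of the exo ortho path lies 2.0 kcal/mol above that of the endo ortho path. I compare the two endo paths. The barrier in electronic energy above the separated molecules at ωB97M-V/def2-TZVP//B3LYP-D3(BJ)/def2-SVP in the gas phase of the endo meta path lies 2.1 kcal/mol above that of the endo ortho path. The whole series spans a range of 2.1 kcal/mol between the lowest and the highest value of the barrier in electronic energy above the separated molecules at ωB97M-V/def2-TZVP//B3LYP-D3(BJ)/def2-SVP in the gas phase in the series.

What sets the four transition states apart? How evenly do the two new bonds grow on each path? In rising order of the synchronicity at the transition state: the exo ortho path, 0.72; the endo ortho path, 0.79; the exo meta path, 0.96, and the endo meta path, 0.99, about the same. Where do the saddle points stand along their paths? The transition state is early in all four paths.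

I turn to the product side. Exo ortho comes to a reaction energy of -47.4 kcal/mol in electronic energy between the separate, relaxed molecules of the two sides at ωB97M-V/def2-TZVP//B3LYP-D3(BJ)/def2-SVP in the gas phase on the exo ortho path. Endo ortho comes to a reaction energy of -48.5 kcal/mol in electronic energy between the separate, relaxed molecules of the two sides at ωB97M-V/def2-TZVP//B3LYP-D3(BJ)/def2-SVP in the gas phase on the endo ortho path. Endo meta comes to a reaction energy of -46.9 kcal/mol in electronic energy between the separate, relaxed molecules of the two sides at ωB97M-V/def2-TZVP//B3LYP-D3(BJ)/def2-SVP in the gas phase on the endo meta path. Exo meta comes to a reaction energy of -47.6 kcal/mol in electronic energy between the separate, relaxed molecules of the two sides at ωB97M-V/def2-TZVP//B3LYP-D3(BJ)/def2-SVP in the gas phase on the exo meta path.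

One more look at the barriers, now from the method that gave the geometries. Exo ortho has a 13.3 kcal/mol barrier in electronic energy above the separated molecules at B3LYP-D3(BJ)/def2-SVP in the gas phase on the exo ortho path. Endo ortho has an 11.3 kcal/mol barrier in electronic energy above the separated molecules at B3LYP-D3(BJ)/def2-SVP in the gas phase on the endo ortho path. Endo meta has a 13.8 kcal/mol barrier in electronic energy above the separated molecules at B3LYP-D3(BJ)/def2-SVP in the gas phase on the endo meta path. Exo meta has a 12.8 kcal/mol barrier in electronic energy above the separated molecules at B3LYP-D3(BJ)/def2-SVP in the gas phase on the exo meta path.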